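Two bonds must change at silicon, and `CCOC(=O)[C:7](=[O:4])[CH2:6][Si:3](C)(C)C>>CCOC(=O)[C:7]([O:4][Si:3](C)(C)C)=[CH2:6]` draws them: Si3-O4 forms and Si3-C6 breaks. The silyl group starts on C6, the methylene carbon beside the carbonyl carbon C7, and ends on O4, the oxygen that C7 carries. The ester group stays attached to C7 throughout. In the same step C6-C7 rises to a double bond and C7-O4 drops to a single bond. The step drawn here, read from left to right, is a 1,3-shift of a silyl group from carbon to oxygen.

What can one figure for this step mean? How high is the saddle point between the two ends, and in which kind of energy is that height counted? Does the answer stay put when vibrations, heat and the standard state are brought in? Before any of this can be answered, the zero and the kind of energy need fixing. What follows is electronic energy at ωB97M-V/def2-TZVP on geometries from B3LYP-D3(BJ)/def2-SVP in the gas phase wherever nothing else is named, with each barrier counted from the reactant at its lowest located minimum. The calculation finds a barrier in electronic energy above the reactant at its lowest located minimum at ωB97M-V/def2-TZVP//B3LYP-D3(BJ)/def2-SVP in the gas phase that comes to 34.1 kcal/mol.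

That figure is a bare electronic energy. What happens once the zero-point energy enters? Adding it brings a barrier in electronic energy with zero-point energy above the reactant at its lowest located minimum at ωB97M-V/def2-TZVP//B3LYP-D3(BJ)/def2-SVP in the gas phase that comes to 32.9 kcal/mol. Going from electronic energy to electronic energy with zero-point energy at B3LYP-D3(BJ)/def2-SVP in the gas phase lowers the barrier, counted from the reactant at its lowest located minimum, by 1.2 kcal/mol.

The next thing to ask about is heat. The enthalpy of activation is the difference in heat content between the transition state and the reactant, with zero-point and thermal energy counted in. Here the step shows a barrier in enthalpy above the reactant at its lowest located minimum at ωB97M-V/def2-TZVP//B3LYP-D3(BJ)/def2-SVP in the gas phase that comes to 32.6 kcal/mol. Going from electronic energy to enthalpy at B3LYP-D3(BJ)/def2-SVP in the gas phase lowers the barrier, counted from the reactant at its lowest located minimum, by 1.5 kcal/mol.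

Free energy is the next thing to know, and the calculation places the step at a barrier in free energy (harmonic, 1 atm) above the reactant at its lowest located minimum at ωB97M-V/def2-TZVP//B3LYP-D3(BJ)/def2-SVP in the gas phase that comes to 33.2 kcal/mol. Going from electronic energy to free energy (harmonic, 1 atm) at B3LYP-D3(BJ)/def2-SVP in the gas phase moves the barrier, counted from the reactant at its lowest located minimum, by 0.9 kcal/mol, which counts as about the same.

Does the treatment of the low modes alter that figure? The answer is a barrier in free energy (low modes after Grimme, 1 atm) above the reactant at its lowest located minimum at ωB97M-V/def2-TZVP//B3LYP-D3(BJ)/def2-SVP in the gas phase that comes to 33.2 kcal/mol.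

And the standard state? Two figures settle that. One is a barrier in free energy (harmonic, 1 M) above the reactant at its lowest located minimum at ωB97M-V/def2-TZVP//B3LYP-D3(BJ)/def2-SVP in the gas phase that comes to 33.2 kcal/mol. The other is a barrier in free energy (low modes after Grimme, 1 M) above the reactant at its lowest located minimum at ωB97M-V/def2-TZVP//B3LYP-D3(BJ)/def2-SVP in the gas phase that comes to 33.2 kcal/mol.

Where does the step lead? The step shows a -11.9 kcal/mol reaction energy in electronic energy between the minima at the two ends of the path at B3LYP-D3(BJ)/def2-SVP in the gas phase. The path has a -12.7 kcal/mol reaction energy in electronic energy between the minima at the two ends of the path at ωB97M-V/def2-TZVP//B3LYP-D3(BJ)/def2-SVP in the gas phase.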